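`CC(C)O[C@@H:8]1[CH2:6][CH2:4][C:3]1=O`

An isopropoxy group sits on C8, joined through its oxygen, and C8 carries one hydrogen besides. Next to C8 stands C3, the carbonyl carbon, which carries no hydrogen. The other two ring positions, C6 and C4, are plain methylene carbons with no group on them. C6 is bonded to C8, C4 is bonded to C3, and C6 and C4 are bonded to each other. With its labels the starting material reads `CC(C)O[C@@H:8]1[CH2:6][CH2:4][C:3]1=O`. It is a ketone with a ring of four carbon atoms, and the isopropoxy group is the only substituent on that ring. C8 is drawn as a stereocentre, the only one in the molecule.

The reaction takes the ring apart across two opposite sides: C8-C6 breaks and C4-C3 breaks in the same step. The two ring bonds that stay, C8-C3 and C6-C4, each rise to a double bond. One ring molecule thus becomes two open molecules.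

The piece holding C8 and C3 is `CC(C)OC=C=O`, labelled `CC(C)O[CH:8]=[C:3]=O`. In it the isopropoxy group is still on C8, and C8 keeps its one hydrogen. C3 keeps its oxygen, so C3 now carries two double bonds, one to C8 and one to that oxygen. C8 is drawn with no stereocentre in this product. The piece holding C6 and C4 is ethene, `C=C`, made of the two methylene carbons with their hydrogens. The isopropoxy group and the carbonyl oxygen both end up in the first product, and ethene carries only carbon and hydrogen.

A card of this reaction's class is counted over 32 reactions that we have computed ourselves, each with a path that joins its two ends; each is, as drawn, a [2+2] cycloreversion of a cyclobutanone to a ketene and an alkene; all of them start from a 2-substituted cyclobutanone or a 3-substituted cyclobutanone. A barrier counts from the minimum at the reactant end of the path; all energies are electronic, at ωB97M-V/def2-TZVP//B3LYP-D3(BJ)/def2-SVP in the gas phase. The card's median barrier is 55.2 kcal/mol, and eight of ten of its barriers lie between 49.3 kcal/mol and 58.6 kcal/mol. The card's test on itself: each member is left out in turn and given the median of the others; the mean absolute error is 3.6 kcal/mol, and 41% of the estimates lie within two kcal/mol. This reaction's own estimate, made without it, is 55.3 kcal/mol. Its calculated barrier is 49.3 kcal/mol. Against the card's middle eight tenths this barrier lies at the span's lower edge. The estimate came out 6.0 kcal/mol too high, a miss larger than the card's mean error of 3.6 kcal/mol. At the saddle point, C8-C6 measures 2.46 Å to 2.65 Å in eight of ten of the card's reactions, 2.58 Å by the card's estimate and 2.70 Å in the calculation; C4-C3 measures 1.68 Å to 1.81 Å in eight of ten of the card's reactions, 1.73 Å by the card's estimate and 2.02 Å in the calculation. As judged by how far its bonds have changed, the saddle point is late.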